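What can be read off the drawings before any number is asked for? The first partner, `C/[CH:8]=[CH:7]\N`, is an alkene whose two carbons carry different groups: C7 bears the amino group, C8 bears the methyl group. The second partner, `N=[C:6]=[O:5]`, has C6 in the middle, doubly bonded to O5 on one side and to a nitrogen on the other. In the product `[H]/N=[C:6]1/[O:5][CH:8](C)[CH:7]1N` these four atoms make up a ring, and the nitrogen of the second partner stays outside it, still doubly bonded to C6. Two new bonds are needed: C7-C6 forms and C8-O5 forms. C7-C8 drops to a single bond, and C6-O5 drops to a single bond.

What would one expect from that alone? The forecaster reasoned that C6, flanked by two heteroatoms, is the atom a nucleophile should reach soonest. It reasoned that the amino group on C7 could not steady a positive charge left on C8, so a separate charged intermediate should be unattractive. The two new bonds were therefore expected to form in a single event, with C7-C6 changing before C8-O5. The forecaster thought the oxygen a weak nucleophile that would close on C8 only as the ring tightens. The barrier was expected to be raised by the closing of a small ring and by the use of the alkene through the carbon next to the amino group, though the forecaster judged that the electrophilic C6 would keep it within reach. The transition state should sit midway along the bond changes.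

To test any of this, two conventions have to be fixed. On energies, what follows is electronic energy at B3LYP-D3(BJ)/def2-SVP in the gas phase wherever nothing else is named, with each barrier counted from the complex of the two partners. On bonding, by bond order is meant the Wiberg bond order in the IAO basis, by charge the IAO charge.

Where do the four atoms stand near the start of the stretch? There, 24% into the stretch of the path in which the bonds change, the electronic energy at B3LYP-D3(BJ)/def2-SVP in the gas phase stands at 51.3 kcal/mol above the complex of the two partners; C7-C6 is 2.02 Å long (bond order 0.23), C8-O5 is 2.30 Å long (0.03).

How high does the path go at its top? The saddle point, where the reacting atoms form a ring of four, stands for a 63.7 kcal/mol barrier in electronic energy above the complex of the two partners at B3LYP-D3(BJ)/def2-SVP in the gas phase. A second treatment on the same geometry yields a 62.9 kcal/mol barrier in electronic energy above the complex of the two partners at ωB97M-V/def2-TZVP//B3LYP-D3(BJ)/def2-SVP in the gas phase. As to that height, the blind forecast of 27.0 kcal/mol for the barrier in electronic energy above the complex of the two partners at B3LYP-D3(BJ)/def2-SVP in the gas phase was 36.7 kcal/mol too low.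

Where along the bond changes does this top lie? The blind forecast that the transition state would be central holds: judged by how far the bond changes have come, the transition state is central.

The next thing to look at is the carbon-oxygen contact on the product side of the top. In the calculation, 78% into the stretch of the path in which the bonds change, the electronic energy at B3LYP-D3(BJ)/def2-SVP in the gas phase stands at 47.8 kcal/mol above the complex of the two partners; C7-C6 is 1.57 Å long (bond order 0.90), C8-O5 is 1.94 Å long (0.66).

Which of the two new bonds moves ahead of the other? Turning to the sequence: the blind forecast that C7-C6 would change before C8-O5 along the path holds: along the path C7-C6 changes before C8-O5.

Is there any pause on the way? Regarding the shape of the path, the forecast that the path would run in one stage holds: the path runs in one stage.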